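`COC(=O)c1cc[c:3]([O:1]/[C:5](C(F)(F)F)=[N:8]/C)cc1>>COC(=O)c1cc[c:3]([N:8](C)[C:5](C(F)(F)F)=[O:1])cc1`

`C/[N:8]=[C:5](\C(F)(F)F)[O:1][c:3]1ccc([N+](=O)[O-])cc1>>C[N:8]([C:5](C(F)(F)F)=[O:1])[c:3]1ccc([N+](=O)[O-])cc1`

Each of the two reactions drawn here, read from left to right, is a Chapman rearrangement.

The two structures differ in one group: the substituent on the benzene ring is a methoxycarbonyl group in the methoxycarbonyl member and a nitro group in the nitro member. Each reactant is an aryl imidate. Its imidate carbon, C5, carries a trifluoromethyl group, is singly bonded to the oxygen O1 and is doubly bonded to N8, which bears a methyl group. O1 is in turn bonded to the ring carbon C3. In both reactions the aryl ring migrates from oxygen to nitrogen: C3-N8 forms and C3-O1 breaks. O1-C5 rises to a double bond, and C5-N8 drops to a single bond. The changed group stands on the ring carbon opposite C3. It therefore sits on no atom whose bonds form or break and on no atom next to one: three ring bonds separate its point of attachment from C3. Each product is a tertiary amide. In it, N8 carries the methyl group, the substituted aryl ring and a trifluoroacetyl group, whose carbonyl unit is made up of C5 and O1.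

The kind of energy and the medium stay the same throughout: electronic energy, in the gas phase; the zero of both barriers is the reactant at its lowest located minimum; gaps of 1.0 kcal/mol or less are left uncalled; one set of geometries, from B3LYP-D3(BJ)/def2-SVP, serves both levels.

At B3LYP-D3(BJ)/def2-SVP the barrier is 41.9 kcal/mol for the methoxycarbonyl member and 40.5 kcal/mol for the nitro member, a gap of 1.4 kcal/mol with the nitro member as the lower.

At ωB97M-V/def2-TZVP, the methoxycarbonyl member has a barrier of 41.1 kcal/mol and the nitro member one of 39.7 kcal/mol; between the two lies a gap of 1.4 kcal/mol, the nitro member being the lower.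

The methoxycarbonyl member's barrier moves by -0.8 kcal/mol from B3LYP-D3(BJ)/def2-SVP to ωB97M-V/def2-TZVP, the nitro member's by -0.8 kcal/mol; the gap, the nitro member's barrier less the methoxycarbonyl member's, stays at -1.4 kcal/mol: no move, to the tenth.

With 178 pairs of 132 reactions of this class counted, a gap moves by 0.5 kcal/mol in the median where a barrier moves by 0.5 kcal/mol (sizes alone), and by 1.0 kcal/mol or less in eight pairs of ten; among the 99 pairs with a called gap at B3LYP-D3(BJ)/def2-SVP the order is the same at ωB97M-V/def2-TZVP for 79, the other way round for none and too close to call for 20; this pair is among those counted.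

With a further pair of the class in view, carry the gap over from B3LYP-D3(BJ)/def2-SVP to ωB97M-V/def2-TZVP unchanged and allow 1.0 kcal/mol, which covers eight cases of ten; a barrier by itself moves by 0.5 kcal/mol in the median, no further than a gap (0.5 kcal/mol); none of these numbers says how accurate either level is.

This pair's own move of the gap, 0.0 kcal/mol, lies within the 1.0 kcal/mol of eight in ten; the pair's order holds: the nitro member has the lower barrier at B3LYP-D3(BJ)/def2-SVP and at ωB97M-V/def2-TZVP.

How often such an estimate holds was counted on some computed cases of the class; for further cases it may hold less often.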